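In the reaction `C[C@H]1[C@@H](CO)[C@@H:4]2[N:5]=[N:6][C@H:7]1[CH:1]=[N:9]2>>C[C@H]1[C@@H](CO)[CH:4]=[N:9][CH:1]=[CH:7]1.[N:6]#[N:5]`, the bridgehead carbons C4 and C7 each bear one hydrogen; the hydroxymethyl group stands on the ring carbon next to C4, and the methyl group stands on the ring carbon next to C7. Three bridges of two atoms each join C4 and C7: N5 and N6, doubly bonded to each other; C1 and N9, also doubly bonded to each other; and the two substituted carbons. Each ring of the drawn reactant has six members. Two bonds must break, C7-N6 and N5-C4, and N5 and N6 leave as dinitrogen, with N5-N6 rising to a triple bond. In the remaining six-membered ring, C7-C1 and C4-N9 rise to double bonds, and N9-C1 drops to a single bond. The two substituted carbons keep their groups.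

The step drawn here, read from left to right, is a retro-Diels-Alder loss of dinitrogen from the bridged adduct of an azine and an alkene or allene.

The saddle point and the minima on both sides were optimised at B3LYP-D3(BJ)/def2-SVP, and each further level named below is a single point on those geometries. How high is the barrier at each level, and how many kilocalories separate each value from the one at the level of the geometries? For the energies that come next, unless the sentence names something else, read every energy as electronic energy at B3LYP-D3(BJ)/def2-SVP in the gas phase and every barrier as measured from the reactant at its lowest located minimum.

The calculation gives this step a barrier that comes to 8.7 kcal/mol above the reactant at its lowest located minimum, in electronic energy at B3LYP-D3(BJ)/def2-SVP in the gas phase. The four single-point levels form two pairs, each pair keeping one functional and changing the basis set. The opening pair starts with a barrier that comes to 11.1 kcal/mol above the reactant at its lowest located minimum, in electronic energy at M06-2X/6-31G(d)//B3LYP-D3(BJ)/def2-SVP in the gas phase. Its partner brings a barrier that comes to 10.3 kcal/mol above the reactant at its lowest located minimum, in electronic energy at M06-2X/6-311+G(d,p)//B3LYP-D3(BJ)/def2-SVP in the gas phase. The second pair starts with a barrier that comes to 13.8 kcal/mol above the reactant at its lowest located minimum, in electronic energy at ωB97X-D/def2-SVP//B3LYP-D3(BJ)/def2-SVP in the gas phase. Its partner brings a barrier that comes to 12.1 kcal/mol above the reactant at its lowest located minimum, in electronic energy at ωB97X-D/def2-TZVP//B3LYP-D3(BJ)/def2-SVP in the gas phase.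

What separates the two sides of the step, with dinitrogen gone? On the optimised structures, the step has a reaction energy that comes to -26.9 kcal/mol between the separate, relaxed molecules of the two sides, in electronic energy at B3LYP-D3(BJ)/def2-SVP in the gas phase. The opening pair starts with a reaction energy that comes to -27.1 kcal/mol between the separate, relaxed molecules of the two sides, in electronic energy at M06-2X/6-31G(d)//B3LYP-D3(BJ)/def2-SVP in the gas phase. Its partner brings a reaction energy that comes to -33.0 kcal/mol between the separate, relaxed molecules of the two sides, in electronic energy at M06-2X/6-311+G(d,p)//B3LYP-D3(BJ)/def2-SVP in the gas phase. The second pair starts with a reaction energy that comes to -26.0 kcal/mol between the separate, relaxed molecules of the two sides, in electronic energy at ωB97X-D/def2-SVP//B3LYP-D3(BJ)/def2-SVP in the gas phase. Its partner brings a reaction energy that comes to -32.8 kcal/mol between the separate, relaxed molecules of the two sides, in electronic energy at ωB97X-D/def2-TZVP//B3LYP-D3(BJ)/def2-SVP in the gas phase.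

Now the barriers again, each set against the level of the geometries, in the same order. For the opening pair, with B3LYP-D3(BJ)/def2-SVP as the reference, M06-2X/6-31G(d)//B3LYP-D3(BJ)/def2-SVP gives a barrier, counted from the reactant at its lowest located minimum, that is 2.4 kcal/mol higher, in electronic energy in the gas phase. Within the same pair, with B3LYP-D3(BJ)/def2-SVP as the reference, M06-2X/6-311+G(d,p)//B3LYP-D3(BJ)/def2-SVP gives a barrier, counted from the reactant at its lowest located minimum, that is 1.6 kcal/mol higher, in electronic energy in the gas phase. For the second pair, with B3LYP-D3(BJ)/def2-SVP as the reference, ωB97X-D/def2-SVP//B3LYP-D3(BJ)/def2-SVP gives a barrier, counted from the reactant at its lowest located minimum, that is 5.1 kcal/mol higher, in electronic energy in the gas phase. Within that pair, with B3LYP-D3(BJ)/def2-SVP as the reference, ωB97X-D/def2-TZVP//B3LYP-D3(BJ)/def2-SVP gives a barrier, counted from the reactant at its lowest located minimum, that is 3.4 kcal/mol higher, in electronic energy in the gas phase.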